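`C[C:1](=O)[O:2]/[CH:4]=[N:5]/C1CCCC1`

The bond to make is N5-C1 and the bond to break is O2-C1, and you can read both off `C[C:1](=O)[O:2]/[CH:4]=[N:5]/C1CCCC1>>C[C:1](=O)[N:5](C1CCCC1)[CH:4]=[O:2]`. As drawn, from left to right, this step is a Mumm rearrangement.

What is the reactant? Start at the left end of the drawing. A methyl group sits on C1, and C1 also carries a carbonyl oxygen that has no label and takes part in none of the changes. The third bond of C1 goes to O2, and you have an acetyl group attached through oxygen. O2 is bonded in turn to C4, which bears one hydrogen and a double bond to N5. N5 carries a cyclopentyl ring, five carbons as drawn, joined through one ring carbon.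

Where does the acetyl group have to go? Walk along the chain C1, O2, C4, N5. C1 is bonded to the second atom of that chain and has to end up on the fourth. There is one molecule on each side of the arrow: nothing joins and nothing leaves. What happens to the other two bonds? C4-O2 rises to a double bond, and C4-N5 drops to a single bond. C4 keeps its hydrogen, and the cyclopentyl ring stays on N5.

What is new in the product? N5 now bears three carbons: C1 of the acetyl group, C4 and the ring carbon. C4 and O2 now make up a formyl group, and you are looking at an imide.

Geometries from B3LYP-D3(BJ)/def2-SVP; on them electronic energies in the gas phase, barriers from the reactant at its lowest located minimum. 26.2 kcal/mol at B3LYP/def2-SVP, 23.4 kcal/mol at B3LYP-D3(BJ)/def2-SVP: this step's barrier moves by -2.8 kcal/mol between the two. Eight of ten of the 110 steps of its class computed alike show a move between -2.0 kcal/mol and +0.3 kcal/mol, with a median of -1.0 kcal/mol: this step lies under the lower end of that span. What to allow for on a next step of this class computed alike: 1.3 kcal/mol around the barrier at B3LYP/def2-SVP with the class's median added, as in eight of ten or more of these steps. This step's own sum, 25.2 kcal/mol, misses its barrier at B3LYP-D3(BJ)/def2-SVP by 1.8 kcal/mol: more than the allowance; with nothing added the two barriers lie 2.8 kcal/mol apart; this step is itself among the 110 steps counted.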